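On the page the step is `CC[C:1]#[C:9][C:3]1([O:4][S:2]C)CCC1>>CC[C:1](=[C:9]=[C:3]1CCC1)[S@:2](C)=[O:4]`.

At first sight the forecaster thought that no charge would be created or separated here, and that the electron pairs would simply circulate around a ring of five atoms: S2, O4, C3, C9 and C1.

The drawing is easy to read from left to right. An ethyl group sits on C1, C1 is triply bonded to C9, and C9 is joined to C3. C3 belongs to a four-membered carbon ring and also carries O4, and O4 carries S2, which bears a methyl group. In the product, S2 sits on C1 and still holds O4, with its methyl group in place. C1, C9 and C3 now make up an allene, and the four-membered ring hangs on its far end. C1-S2 forms and C3-O4 breaks.

As drawn, from left to right, this step is a [2,3]-sigmatropic rearrangement of a propargylic sulfenate to an allenyl sulfoxide.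

The forecaster argued that the new sulfur-oxygen double bond should supply the driving force, together with the new allene. It reasoned that the C3-O4 bond should be weakened and polarized toward oxygen since C3 is a tertiary carbon carrying the ring. The methyl group on sulfur and the ethyl group on C1 were thought to do little either way. The step was expected to be clearly exergonic. The forecaster concluded that the transition state should therefore be early and should resemble the reactant. The forecaster pictured C1-S2 as still long at that point. It pictured C3-O4 as stretched only moderately past its resting length. The forecaster assumed that the entropy cost would be small for one molecule with its chain already preorganized. The forecaster inferred a single figure for the free-energy barrier from these points.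

A chemist wants three things from the calculated path: the two bond lengths at the saddle point, how far the bonds have come there, and the height of the climb. The shape of the path comes before any of them. The path runs in one stage.

Start with the bond being made. The product end has C1-S2 at 1.87 Å at the product end of the path, and the saddle point has C1-S2 at 2.41 Å at the transition state. The forecast of 2.45 Å for C1-S2 turned out 0.04 Å too long, which counts as a hit.

Now the carbon-oxygen bond, the one being given up. The reactant end has C3-O4 at 1.44 Å at the reactant end of the path, and the saddle point has C3-O4 at 2.01 Å at the transition state. The forecast of 1.95 Å for C3-O4 turned out 0.06 Å too short, which counts as a hit.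

Lengths alone leave the state of the bonding open, so the next look goes to the electrons. By bond order is meant the Wiberg bond order in the IAO basis, by charge the IAO charge, at B3LYP-D3(BJ)/def2-SVP. The saddle point carries a C1-S2 bond order of 0.32 at the transition state and a C3-O4 bond order of 0.37. Elsewhere in the chain the calculation shows a C9-C3 bond order of 1.40, an O4-S2 bond order of 1.13 and a C1-C9 bond order of 2.34. The oxygen atom has -0.50 e on O4 at the reactant end of the path and -0.70 e on O4 at the transition state. The sulfur atom has 0.32 e on S2 at the reactant end of the path and 0.65 e on S2 at the transition state. The guess that no charge would be separated does not hold for these partial charges: sulfur grows more positive and oxygen more negative.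

How far along is the saddle point, then? C1-S2 has made 41% of its change in bond order, and C3-O4 has made 60% of its change in bond order. The two forming and breaking bonds have made 51% of their change in bond order on average, with a synchronicity of 0.81 at the transition state. The blind forecast that the transition state would be early does not hold: the transition state is central.

That leaves the height of the climb. What follows is free energy (low modes after Grimme, 1 atm) at ωB97M-V/def2-TZVP on geometries from B3LYP-D3(BJ)/def2-SVP in the gas phase, with each barrier counted from the reactant at its lowest located minimum, wherever nothing else is named.

Anyone planning this step will ask about the choice of solvent, and two are worth a look. At B3LYP-D3(BJ)/def2-SVP, in electronic energy, the SMD (solvation model based on density) continuum model of acetonitrile in place of the gas phase moves the barrier, counted from the reactant at its lowest located minimum, by 0.0 kcal/mol: the two values count as about the same. For the other solvent, at B3LYP-D3(BJ)/def2-SVP, in electronic energy, a conductor-like polarizable continuum model of toluene in place of the gas phase moves the barrier, counted from the reactant at its lowest located minimum, by 0.0 kcal/mol: the two values count as about the same.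

Then comes the choice of method. In the calculation, level after level on the same structures (the saddle point and the minima on both sides, from B3LYP-D3(BJ)/def2-SVP), the barrier in free energy (low modes after Grimme, 1 atm) above the reactant at its lowest located minimum in the gas phase reads 21.1 kcal/mol at B3LYP-D3(BJ)/def2-SVP, 15.7 kcal/mol at B3LYP-D3(BJ)/def2-TZVP, 29.8 kcal/mol at M06-2X/6-31G(d), 25.9 kcal/mol at M06-2X/def2-TZVP and 24.0 kcal/mol at ωB97M-V/def2-TZVP. The blind forecast of 19.0 kcal/mol for the barrier in free energy (low modes after Grimme, 1 atm) above the reactant at its lowest located minimum at ωB97M-V/def2-TZVP//B3LYP-D3(BJ)/def2-SVP in the gas phase turned out 5.0 kcal/mol too low.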